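Let us write the reaction on the board: `NC(=O)[C:4](=O)[C:5](=[O:3])[NH:7]N>>[O+:3]#[C-:5].NC(=O)[C:4](=O)[NH:7]N`.

The forecaster thought at once of a concerted extrusion of carbon monoxide from the hydrazide carbonyl. It pictured a three-membered arrangement of C4, C5 and N7 at the transition state, with N7 bridging the two carbons.

We can check the drawing for ourselves. On the left, C5 carries O3 and N7 and is joined to C4, and C4 carries its own oxygen and the primary amide group. On the right, C5 is bonded to O3 alone and N7 is joined to C4. Two bonds break and one forms.

The forecaster reasoned that the migrating nitrogen would have to pass over a small ring with poor overlap. It expected C5-C4, a sigma bond between two carbonyl carbons, to be not especially weak. The departing carbon should gain its stabilisation as carbon monoxide once its bond to N7 has largely gone. The forecaster thought that the lone pairs on the two hydrazide nitrogens would help, and that the neighbouring amide could accept some charge, but that these effects would only temper the cost. The forecaster guessed a figure for the barrier on these considerations.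

For the transition state, C5-C4 should be stretched past a normal single bond and still be short of severed. N7-C4 should still be long, with N7 roughly equidistant from both carbons. The forecaster concluded that the transition state would be central, with making and breaking evenly matched and C5-O3 only partway toward a triple bond.

Now we turn to the calculation. On this path it locates a saddle point with a single imaginary frequency of 442i cm-1. Before we talk about energies, we fix the convention: unless something else is named, an energy here is an electronic energy at M06-2X/def2-TZVP on geometries from B3LYP-D3(BJ)/def2-SVP in the gas phase, and a barrier is counted from the minimum at the reactant end of the path. The climb to the saddle point comes out as a barrier of 53.1 kcal/mol in electronic energy above the minimum at the reactant end of the path at M06-2X/def2-TZVP//B3LYP-D3(BJ)/def2-SVP in the gas phase. The blind forecast of 52.0 kcal/mol for the barrier in electronic energy above the minimum at the reactant end of the path at M06-2X/def2-TZVP//B3LYP-D3(BJ)/def2-SVP in the gas phase was 1.1 kcal/mol too low, which counts as a hit. Across the whole step we then have a reaction energy in electronic energy between the minima at the two ends of the path at M06-2X/def2-TZVP//B3LYP-D3(BJ)/def2-SVP in the gas phase that comes to -7.2 kcal/mol.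

Back to the geometry, and we begin with C5-C4, a bond that breaks. The path opens with a C5-C4 distance of 1.55 Å at the reactant end of the path, and the saddle point has a C5-C4 distance of 1.57 Å at the transition state. The forecast of 1.95 Å for C5-C4 was 0.38 Å too long.

We turn to the bond that N7 forms with C4. The product end of the path has an N7-C4 distance of 1.35 Å at the product end of the path, and the saddle point has an N7-C4 distance of 1.60 Å at the transition state. The forecast of 1.85 Å for N7-C4 was 0.25 Å too long.

Then comes N7-C5, which also breaks. The path opens with an N7-C5 distance of 1.35 Å at the reactant end of the path, and the saddle point has an N7-C5 distance of 1.85 Å at the transition state.

One more convention goes on the board: by bond order is meant the Wiberg bond order in the IAO basis, by charge the IAO charge, at B3LYP-D3(BJ)/def2-SVP. At the saddle point we find a bond order of 0.70 for N7-C4 at the transition state, a bond order of 0.79 for C5-C4 and a bond order of 0.47 for N7-C5. The bond between C5 and O3 carries a bond order of 2.18 for C5-O3.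

How far has each bond come? N7-C4 stands at 55% of its change in bond order, and C5-C4 stands at 12% of its change in bond order. N7-C5 stands at 63% of its change in bond order. N7-C4 is further along than C5-C4 at the transition state, and N7-C5 is further along than C5-C4 at the transition state. Over the set of bonds, the three forming and breaking bonds have made 43% of their change in bond order on average at the transition state, and we note a synchronicity of 0.64 at the transition state.

We can also watch the motion at the saddle point. N7-C5 makes up 65% of the stretching of the three forming and breaking bonds in the imaginary mode, and C5-C4 makes up 19% of the stretching of the three forming and breaking bonds in the imaginary mode. N7-C4 makes up 17% of the stretching of the three forming and breaking bonds in the imaginary mode.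

That leaves the position of the saddle point along the path: the blind forecast that the transition state would be central holds: the saddle point is central.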